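`C[C:1](N)([CH3:4])[C:8](C)(C)[N:7](N)N`

C1 carries an amino group, a methyl group and the methyl group C4, and it is bonded to C8. C8 carries two further methyl groups and N7, and N7 bears two amino groups. The step in question is `C[C:1](N)([CH3:4])[C:8](C)(C)[N:7](N)N>>C[C:1](N)([N:7](N)N)[C:8](C)(C)[CH3:4]`.

Read from left to right, the methyl group C4 and N7 trade places across the bond joining C1 and C8. C8-C4 and C1-N7 form, while C1-C4 and C8-N7 break. At the transition state the reacting atoms form a ring of four atoms.

What would one expect from these structures? The forecaster judged that a pairwise exchange across a saturated bond would be demanding. The methyl group C4 should be the costly part, and the lone pairs of the amino group and of N7 should ease the cost. The forecaster reasoned that the amino group on C1 would donate into C1 as C1-C4 lengthened. It concluded that C1-C4 would change first and that C1-N7 would form afterward as N7 slid across. The single transition state should sit near the middle of the overall change. The path should run in two stages through that one saddle point.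

Now to the calculation. Barriers are counted from the minimum at the reactant end of the path; unless something else is named they are given in electronic energy, in the gas phase, at B3LYP-D3(BJ)/def2-SVP. Throughout, by bond order is meant the Wiberg bond order in the IAO basis.

The bonds to watch on the climb are C1-C4 and C8-N7. In the calculation, 26% into the stretch of the path in which the bonds change, the electronic energy at B3LYP-D3(BJ)/def2-SVP in the gas phase stands at 79.4 kcal/mol above the minimum at the reactant end of the path; C8-C4 is 2.33 Å long (bond order 0.12), C1-N7 is 2.63 Å long (0.01), C1-C4 is 2.10 Å long (0.57), C8-N7 is 2.23 Å long (0.48).

Where does the transition state lie? The transition state lies at 37% of the stretch of the path in which the bonds change. The blind forecast that the transition state would be central holds: the four forming and breaking bonds have made 48% of their change in bond order at the transition state, on average: by that measure (under 40% early, over 60% late) it is central; where it lies on the way, in per cent of the stretch, is another measure.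

How high is that saddle point? The calculation arrives at a barrier in electronic energy above the minimum at the reactant end of the path at ωB97M-V/def2-TZVP//B3LYP-D3(BJ)/def2-SVP in the gas phase that comes to 99.9 kcal/mol. The path's own profile has a barrier in electronic energy above the minimum at the reactant end of the path at B3LYP-D3(BJ)/def2-SVP in the gas phase that comes to 89.9 kcal/mol. The blind forecast of 55.0 kcal/mol for the barrier in electronic energy above the minimum at the reactant end of the path at B3LYP-D3(BJ)/def2-SVP in the gas phase lies 34.9 kcal/mol under the calculated value.

Do the bonds change together or one after the other? The blind forecast that C1-C4 would change before C1-N7 along the path holds: along the path C1-N7 lags behind C1-C4. Along the stretch, C1-C4 reaches half of its change at 28% of the stretch of the path in which the bonds change, and C1-N7 reaches half of its change at 70% of that stretch.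

And the shape of the path? The blind forecast that the path would run in two stages does not hold: the path has a single stage.

The bond to look at now is C1-N7. 100% into the stretch of the path in which the bonds change, the electronic energy at B3LYP-D3(BJ)/def2-SVP in the gas phase stands at 22.9 kcal/mol above the minimum at the reactant end of the path; C8-C4 is 1.55 Å long (bond order 0.99), C1-N7 is 1.82 Å long (0.73), C1-C4 is 2.57 Å long (0.00), C8-N7 is 2.79 Å long (0.01). At 100% of that stretch the path is not yet at its end: the energy there lies 20.3 kcal/mol above the minimum at the product end of the path. The step carries a reaction energy in electronic energy between the minima at the two ends of the path at B3LYP-D3(BJ)/def2-SVP in the gas phase that comes to 2.6 kcal/mol.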